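The ring in which the bonds change belongs to the saddle point of `C[Si](C)(C)[CH:1]=[N+:2]=[N-:3].c1coc([C:5]#[CH:8])n1>>C[Si](C)(C)[C@@H:1]1[N:2]=[N:3][C:5](c2ncco2)=[CH:8]1`: its five reacting atoms are C1, N2, N3, C5 and C8. As drawn, from left to right, this step is a 1,3-dipolar cycloaddition of a diazo compound to an alkyne. On the left, C1 carries the trimethylsilyl group and one hydrogen and stands at the end of the chain C1, N2, N3, with N3 as its terminal atom. In the other molecule, C5 carries the oxazole ring and C8 carries one hydrogen. Two new bonds are needed to reach the right-hand side: C1-C8 forms, N3-C5 forms, and the ring closes. C1-N2 drops to a single bond. C8-C5 is drawn triple on the left and double on the right.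

The saddle point and the minima on both sides were optimised at B3LYP-D3(BJ)/def2-SVP, and each further level named below is a single point on those structures. How high is the barrier to this ring closure, and what reaction energy goes with it? How far do these two numbers differ from one level to another?

Here the level is B3LYP-D3(BJ)/def2-SVP in the gas phase, energies are told in electronic energy and a barrier is measured from the separated molecules, save where something else is named. For the ring closure, the calculation gives a 10.2 kcal/mol barrier in electronic energy above the separated molecules at B3LYP-D3(BJ)/def2-SVP in the gas phase. Across the whole step stands a reaction energy that comes to -59.1 kcal/mol in electronic energy between the separate, relaxed molecules of the two sides at B3LYP-D3(BJ)/def2-SVP in the gas phase. What does the dispersion term contribute to this barrier? At B3LYP-D3(BJ)/def2-SVP, in electronic energy, the D3(BJ) dispersion term lowers the barrier, counted from the separated molecules, by 7.8 kcal/mol.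

Next stand two levels that leave out the dispersion term and differ in basis set. Which barrier and which reaction energy belong to each of them? The first brings an 18.0 kcal/mol barrier in electronic energy above the separated molecules at B3LYP/def2-SVP//B3LYP-D3(BJ)/def2-SVP in the gas phase. Beside that barrier stands a reaction energy that comes to -51.4 kcal/mol in electronic energy between the separate, relaxed molecules of the two sides at B3LYP/def2-SVP//B3LYP-D3(BJ)/def2-SVP in the gas phase. The second brings a 16.6 kcal/mol barrier in electronic energy above the separated molecules at B3LYP/6-31G(d)//B3LYP-D3(BJ)/def2-SVP in the gas phase. Beside this one stands a reaction energy that comes to -54.3 kcal/mol in electronic energy between the separate, relaxed molecules of the two sides at B3LYP/6-31G(d)//B3LYP-D3(BJ)/def2-SVP in the gas phase. From B3LYP-D3(BJ)/def2-SVP to B3LYP/6-31G(d)//B3LYP-D3(BJ)/def2-SVP the barrier, counted from the separated molecules, rises by 6.4 kcal/mol; both barriers are in electronic energy in the gas phase.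

The next level keeps the dispersion term and changes the basis set. Here the ring closure comes out with a 12.8 kcal/mol barrier in electronic energy above the separated molecules at B3LYP-D3(BJ)/def2-TZVP//B3LYP-D3(BJ)/def2-SVP in the gas phase. The step as a whole carries a reaction energy that comes to -53.1 kcal/mol in electronic energy between the separate, relaxed molecules of the two sides at B3LYP-D3(BJ)/def2-TZVP//B3LYP-D3(BJ)/def2-SVP in the gas phase. From B3LYP-D3(BJ)/def2-SVP to B3LYP-D3(BJ)/def2-TZVP//B3LYP-D3(BJ)/def2-SVP the barrier, counted from the separated molecules, rises by 2.6 kcal/mol; both barriers are in electronic energy in the gas phase.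

Two levels remain, and each has a functional of its own. One of them assigns the ring closure a 12.9 kcal/mol barrier in electronic energy above the separated molecules at M06-2X/6-31G(d)//B3LYP-D3(BJ)/def2-SVP in the gas phase. For the whole step it assigns a reaction energy that comes to -64.2 kcal/mol in electronic energy between the separate, relaxed molecules of the two sides at M06-2X/6-31G(d)//B3LYP-D3(BJ)/def2-SVP in the gas phase. From B3LYP-D3(BJ)/def2-SVP to M06-2X/6-31G(d)//B3LYP-D3(BJ)/def2-SVP the barrier, counted from the separated molecules, rises by 2.7 kcal/mol; both barriers are in electronic energy in the gas phase. The other assigns the ring closure a 13.7 kcal/mol barrier in electronic energy above the separated molecules at ωB97X-D/def2-SVP//B3LYP-D3(BJ)/def2-SVP in the gas phase. For the whole step it assigns a reaction energy that comes to -65.2 kcal/mol in electronic energy between the separate, relaxed molecules of the two sides at ωB97X-D/def2-SVP//B3LYP-D3(BJ)/def2-SVP in the gas phase. From B3LYP-D3(BJ)/def2-SVP to ωB97X-D/def2-SVP//B3LYP-D3(BJ)/def2-SVP the barrier, counted from the separated molecules, rises by 3.5 kcal/mol; both barriers are in electronic energy in the gas phase.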